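Here is what the forecaster saw: `N#Cc1cnn(c1N)/C(=N/C1CCCC1)C(c1cc(OC)[c:4]([cH:5][c:6]1OC)OC)=O.[C:7](F)(F)F>>[C:6]1(C(C(/C(n2ncc(C#N)c2N)=N\C2CCCC2)=O)=CC(=[C:4](OC)[C@H:5]1[C:7](F)(F)F)OC)OC`. The forecaster thought of a strongly electrophilic radical striking a ring carbon. The drawing shows an attack of a small carbon radical on a carbon of a six-membered aromatic ring.

I read the atoms for myself. C5 carries a hydrogen. It sits in a six-membered ring between C4 and C6. Each of those two carbons carries a methoxy group. The ketone stands on the ring carbon next to C6. C7 is the carbon of the trifluoromethyl radical, with three fluorines on it. One new bond forms: C5-C7. In the product C5 has four neighbours: C4, C6, C7 and its hydrogen. As drawn, the product has its unpaired electron on C6. Two ring bonds flank C5: C5-C6 and C4-C5. Each becomes a single bond in the product as drawn.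

Now the forecaster's reasoning. It reasoned that the low-lying singly occupied orbital of the radical would pull charge from the ring. It judged that this polar match should keep the electronic barrier small. The forecaster assumed the flanking methoxy groups could rotate away. The forecaster reasoned that the ketone and the remote groups should matter little. It reasoned that the entropy lost when two molecules combine would dominate the free energy barrier. It expected only a small electronic term on top of that. The forecaster concluded that the step should be exothermic and nearly barrierless electronically. It expected an early transition state, with a long forming bond between C5 and C7.

Now I need energies. Barriers count from the separated molecules, as gas-phase free energy (Grimme's treatment of low modes, 1 atm and 298 K). OrbMol v2 (a neural network potential) gave both geometries and energies.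

I go to the height of the step. The calculation shows a 13.9 kcal/mol barrier. The blind forecast of 10.5 kcal/mol for the barrier lies 3.4 kcal/mol under the calculated value. The path was followed from one starting conformer.

What about the two sides of the step? I write down a -6.5 kcal/mol reaction energy, between the isolated, relaxed molecules of the two sides.

Next, the geometry, ring bonds to begin with. My notes open with C5-C6 measuring 1.40 Å at the start of the path and C4-C5 measuring 1.39 Å at the start of the path. Next come C5-C6 measuring 1.43 Å in the transition state and C4-C5 measuring 1.42 Å in the transition state. Then come C5-C6 measuring 1.51 Å at the path's end, C4-C5 measuring 1.50 Å at the product end and C5-C7 measuring 1.54 Å in the path's last minimum.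

One distance remains open: the new bond at the transition state. I read C5-C7 measuring 2.13 Å in the transition state. The forecast of 2.35 Å for C5-C7 is 0.22 Å longer than the calculated value. The potential was built to copy ωB97M-V in def2-TZVPD. The energy of the separated reactants was raised by four tenths of a kcal/mol, a shift fitted to DFT on like steps.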